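`C/[N:5]=[CH:1]/[O:2][c:7]1ccc(-c2ccccc2F)cn1`

What can be read off before any calculation? C1 carries one hydrogen and stands between O2 and N5, and N5 carries a methyl group. The oxygen is attached to a six-membered ring that holds one ring nitrogen and bears a fluorophenyl group. O2 sits on C7, the ring carbon next to that ring nitrogen.

The step as drawn is `C/[N:5]=[CH:1]/[O:2][c:7]1ccc(-c2ccccc2F)cn1>>C[N:5]([CH:1]=[O:2])[c:7]1ccc(-c2ccccc2F)cn1`. Comparing the two sides, C7-N5 forms and C7-O2 breaks. C1-N5 drops to a single bond, and O2-C1 rises to a double bond. The methyl group stays on N5 and the hydrogen stays on C1. As drawn, from left to right, this step is a Chapman rearrangement.

A careful reader has to ask several things here. How high is the saddle point above the reactant? Where does the product lie? And a barrier is always a barrier at some level, so how far does this number differ from one level to the next? The structures have to come first. The saddle point and the minima on both sides were optimised at B3LYP-D3(BJ)/def2-SVP in the gas phase, and every other level here is a single point on those structures.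

Unless something else is named, an energy here is an electronic energy at B3LYP-D3(BJ)/def2-SVP in the gas phase and a barrier is counted from the reactant at its lowest located minimum. The climb to the saddle point comes out as a 39.5 kcal/mol barrier in electronic energy above the reactant at its lowest located minimum at B3LYP-D3(BJ)/def2-SVP in the gas phase. For the step as a whole, the calculation arrives at a -24.2 kcal/mol reaction energy in electronic energy between the reactant and the product, each at its lowest located minimum at B3LYP-D3(BJ)/def2-SVP in the gas phase.

Are these figures tied to the level that supplied the geometries? One test keeps the basis set and changes the functional. The saddle point then stands at a 40.1 kcal/mol barrier in electronic energy above the reactant at its lowest located minimum at ωB97X-D/def2-SVP//B3LYP-D3(BJ)/def2-SVP in the gas phase. The same single points yield a -25.4 kcal/mol reaction energy in electronic energy between the reactant and the product, each at its lowest located minimum at ωB97X-D/def2-SVP//B3LYP-D3(BJ)/def2-SVP in the gas phase. How large is the shift in the barrier? Going from B3LYP-D3(BJ)/def2-SVP to ωB97X-D/def2-SVP//B3LYP-D3(BJ)/def2-SVP, in electronic energy in the gas phase, moves the barrier, counted from the reactant at its lowest located minimum, by 0.6 kcal/mol: the two values count as about the same.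

One change remains to be tested: the functional stays and the basis set is replaced. What does the barrier read now? The answer is a 39.3 kcal/mol barrier in electronic energy above the reactant at its lowest located minimum at ωB97X-D/6-311+G(d,p)//B3LYP-D3(BJ)/def2-SVP in the gas phase. The reaction energy has to be checked as well, and here it comes to a -24.6 kcal/mol reaction energy in electronic energy between the reactant and the product, each at its lowest located minimum at ωB97X-D/6-311+G(d,p)//B3LYP-D3(BJ)/def2-SVP in the gas phase. Measured once more against the level of the geometries, going from B3LYP-D3(BJ)/def2-SVP to ωB97X-D/6-311+G(d,p)//B3LYP-D3(BJ)/def2-SVP, in electronic energy in the gas phase, moves the barrier, counted from the reactant at its lowest located minimum, by 0.2 kcal/mol: the two values count as about the same.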